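`COC(=O)[C:6]1=[C:9]([N+](=O)[O-])[CH2:4][N:8]=[N:3][CH2:7]1`

A: Two bonds have to break, C4-N8 and C7-N3, in `COC(=O)[C:6]1=[C:9]([N+](=O)[O-])[CH2:4][N:8]=[N:3][CH2:7]1>>COC(=O)[C:6]([C:9]([N+](=O)[O-])=[CH2:4])=[CH2:7].[N:8]#[N:3]`.

B: What happens to the rest of the ring?

A: The ring as drawn has six atoms: C6, C9, C4, N8, N3 and C7. C4-C9 rises to a double bond. C6-C7 rises to a double bond. C9-C6 drops to a single bond. N3-N8 ends as the triple bond of dinitrogen. The ester group stays on C6 and the nitro group stays on C9.

B: What class of step is that?

A: As drawn, from left to right, this step is a retro-Diels-Alder loss of dinitrogen from a 3,6-dihydropyridazine to a diene.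

B: Where was the geometry found?

A: The saddle point and the minima on both sides were optimised at B3LYP-D3(BJ)/def2-SVP, in the gas phase. Every other level is a single point on those geometries.

B: Then three questions are open. How high is the barrier at each level, what is the reaction energy at each, and how far does each barrier stand from the one at the geometry's own level?

A: Take the geometry's own level to begin with: the level is B3LYP-D3(BJ)/def2-SVP in the gas phase and the energies are given in electronic energy, unless something else is named; a barrier is counted from the reactant at its lowest located minimum. The calculation gives a barrier of 9.2 kcal/mol in electronic energy above the reactant at its lowest located minimum at B3LYP-D3(BJ)/def2-SVP in the gas phase.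

B: What about B3LYP/6-31G(d) and B3LYP/def2-SVP?

A: The first of those single points carries a barrier of 8.8 kcal/mol in electronic energy above the reactant at its lowest located minimum at B3LYP/6-31G(d)//B3LYP-D3(BJ)/def2-SVP in the gas phase. The second carries a barrier of 9.4 kcal/mol in electronic energy above the reactant at its lowest located minimum at B3LYP/def2-SVP//B3LYP-D3(BJ)/def2-SVP in the gas phase.

B: And PBE0-D3(BJ)/def2-SVP?

A: That single point comes out with a barrier of 13.2 kcal/mol in electronic energy above the reactant at its lowest located minimum at PBE0-D3(BJ)/def2-SVP//B3LYP-D3(BJ)/def2-SVP in the gas phase.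

B: Then ωB97X-D/def2-SVP and ωB97X-D/def2-TZVP?

A: The smaller basis set name comes up in the first case, with a barrier of 14.6 kcal/mol in electronic energy above the reactant at its lowest located minimum at ωB97X-D/def2-SVP//B3LYP-D3(BJ)/def2-SVP in the gas phase. The second case carries a barrier of 12.7 kcal/mol in electronic energy above the reactant at its lowest located minimum at ωB97X-D/def2-TZVP//B3LYP-D3(BJ)/def2-SVP in the gas phase.

B: Now the reaction energies, in the same order.

A: We start with a -32.8 kcal/mol reaction energy in electronic energy between the separate, relaxed molecules of the two sides at B3LYP-D3(BJ)/def2-SVP in the gas phase. Next come a -35.3 kcal/mol reaction energy in electronic energy between the separate, relaxed molecules of the two sides at B3LYP/6-31G(d)//B3LYP-D3(BJ)/def2-SVP in the gas phase and a -36.6 kcal/mol reaction energy in electronic energy between the separate, relaxed molecules of the two sides at B3LYP/def2-SVP//B3LYP-D3(BJ)/def2-SVP in the gas phase. Then stand a -25.1 kcal/mol reaction energy in electronic energy between the separate, relaxed molecules of the two sides at PBE0-D3(BJ)/def2-SVP//B3LYP-D3(BJ)/def2-SVP in the gas phase, a -32.0 kcal/mol reaction energy in electronic energy between the separate, relaxed molecules of the two sides at ωB97X-D/def2-SVP//B3LYP-D3(BJ)/def2-SVP in the gas phase and a -37.1 kcal/mol reaction energy in electronic energy between the separate, relaxed molecules of the two sides at ωB97X-D/def2-TZVP//B3LYP-D3(BJ)/def2-SVP in the gas phase.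

B: Back to the barrier. How far does each single point stand from the geometry's own level?

A: Here is the opening case: set against B3LYP-D3(BJ)/def2-SVP, B3LYP/6-31G(d)//B3LYP-D3(BJ)/def2-SVP moves the barrier, counted from the reactant at its lowest located minimum, by 0.4 kcal/mol, which counts as about the same, both in electronic energy in the gas phase.

B: And the dispersion term?

A: For that term, at B3LYP-D3(BJ)/def2-SVP, in electronic energy, the D3(BJ) dispersion term moves the barrier, counted from the reactant at its lowest located minimum, by 0.2 kcal/mol, which counts as about the same.

B: The remaining three?

A: Going on in order, set against B3LYP-D3(BJ)/def2-SVP, PBE0-D3(BJ)/def2-SVP//B3LYP-D3(BJ)/def2-SVP raises the barrier, counted from the reactant at its lowest located minimum, by 4.0 kcal/mol, both in electronic energy in the gas phase. Next, set against B3LYP-D3(BJ)/def2-SVP, ωB97X-D/def2-SVP//B3LYP-D3(BJ)/def2-SVP raises the barrier, counted from the reactant at its lowest located minimum, by 5.4 kcal/mol, both in electronic energy in the gas phase. To close the series, set against B3LYP-D3(BJ)/def2-SVP, ωB97X-D/def2-TZVP//B3LYP-D3(BJ)/def2-SVP raises the barrier, counted from the reactant at its lowest located minimum, by 3.5 kcal/mol, both in electronic energy in the gas phase.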